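On seeing the two reactants, the forecaster thought of their sulfur anion and their chlorine-bearing methylene carbon. The reaction as drawn is `COc1ccc(C2=NN(C(=O)[CH2:6][Cl:5])[C@@H](c3cc(OC)c(OC)c(OC)c3)C2)c2c1C=CC(C)(C)O2.OCC[S-:1]>>COc1ccc(C2=NN(C(=O)[CH2:6][S:1]CCO)[C@@H](c3cc(OC)c(OC)c(OC)c3)C2)c2c1C=CC(C)(C)O2.[Cl-:5]`. As drawn, from left to right, this step is a displacement of chloride from a chloroacetamide by a thiolate. The substrate holds its amide nitrogen in a five-membered ring. On that nitrogen the carbonyl carbon bears C6, and C6 bears Cl5. The hydroxyethanethiolate carries its charge on S1. C6-S1 forms and C6-Cl5 breaks.

The forecaster pictured S1 attacking C6 from the back in one act, with chloride leaving on the opposite side. The forecaster reasoned that the neighbouring carbonyl group should help strongly. Its low-lying antibonding orbital was thought to mix with that of the breaking carbon-chlorine bond. Its dipole should stabilise the charge gathered at the transition state. The forecaster judged the large ring framework remote from the reaction. The forecaster assumed that the methylene carbon was open to the incoming sulfur. The forecaster argued from a simple thiolate attacking methyl chloride, and it expected the carbonyl group to bring that barrier down. The forecaster expected the tighter arrangement at the transition state to add some free energy on top. The forecaster reasoned that a soft nucleophile displacing chloride makes the step clearly exothermic, so the transition state should be early to moderately early. The forecaster concluded that C6-Cl5 should be stretched and that the forming C6-S1 bond should be long at the transition state.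

Here the level is OrbMol v2 in the gas phase, energies are told in free energy (low modes after Grimme, 1 atm) and a barrier is measured from the complex of the two partners, save where something else is named. In place of DFT stands OrbMol v2, a neural network potential whose teacher was ωB97M-V/def2-TZVPD; only one starting conformer was followed. The calculation gives an 8.8 kcal/mol barrier for this step. The blind forecast of 6.5 kcal/mol for the barrier was 2.3 kcal/mol too low.

By bond order is meant the Wiberg bond order from GFN2-xTB, by charge the GFN2-xTB charge, on the potential's geometries. The saddle point carries C6-S1 with a bond order of 0.34 at the transition state and C6-Cl5 with a bond order of 0.51. As for the two partners, the hydroxyethanethiolate has given up charge at the transition state, and the substrate has taken up charge at the transition state.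

The sulfur side comes next: the product has C6-S1 at 1.82 Å at the product end of the path, and the optimised saddle point has C6-S1 at 2.52 Å at the transition state. The forecast of 2.58 Å for C6-S1 was 0.06 Å too long, which counts as a hit. On the chlorine side, the reactant shows C6-Cl5 at 1.80 Å at the reactant end of the path, and the saddle point shows C6-Cl5 at 2.16 Å at the transition state. The forecast of 2.14 Å for C6-Cl5 was 0.02 Å too short, which counts as a hit.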